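At the reactant end of the path, before any bond has started to change, the two molecules stand as on the left of this reaction: `O=C(C(F)(F)F)[C:9]#[N+:3][S-:4].O=S(=O)(c1ccc(Cl)cc1)[C:5]#[N:1]>>O=C(C(F)(F)F)[c:9]1[n:3][s:4][c:5](S(=O)(=O)c2ccc(Cl)cc2)[n:1]1`. The step drawn here, read from left to right, is a 1,3-dipolar cycloaddition of a nitrile sulfide to a nitrile.

The nitrile sulfide is `O=C([C:9]#[N+:3][S-:4])C(F)(F)F`. Its three reacting atoms form the chain C9, N3, S4. C9 and N3 are joined by a triple bond, N3 carries the formal positive charge, and S4, the terminal atom, carries the formal negative charge. N3 and S4 bear no further group. C9 bears a trifluoroacetyl group: the carbonyl carbon stands directly on C9, and the trifluoromethyl group stands on that carbonyl carbon.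

The nitrile is `[N:1]#[C:5]S(=O)(=O)c1ccc(Cl)cc1`. Its two reacting atoms are C5 and N1, joined by a triple bond, with N1 as the terminal atom. C5 bears a sulfonyl group directly through its sulfur. That sulfur carries two oxygens and a phenyl ring with chlorine in the para position. Of the five reacting atoms, then, C9 and C5 are the two that bear a group, and each of these two carbons has a carbonyl or sulfonyl centre as its direct neighbour.

Two bonds form between the molecules. C9-N1 forms, joining the carbon of the nitrile sulfide to the nitrogen of the nitrile. S4-C5 forms, joining the sulfur of the nitrile sulfide to the carbon of the nitrile. The triple bonds do not break: C9-N3 and N1-C5 each remain as bonds of the new ring, and the computed bond order of each goes down along the path. N3 and S4 stay bonded to each other throughout.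

The product is `O=C([c:9]1[n:3][s:4][c:5](S(=O)(=O)c2ccc(Cl)cc2)[n:1]1)C(F)(F)F`, a thiadiazole. Its five-membered ring runs C9, N3, S4, C5, N1 and closes from N1 back to C9, so it holds two carbons, two nitrogens and one sulfur. The trifluoroacetyl group remains on C9 and the sulfonyl group remains on C5, now on two ring carbons separated by N1.

At B3LYP-D3(BJ)/def2-SVP in the gas phase: electronic energies, counted from the complex of the two partners; a bond's progress is the share made of its change in Wiberg bond order between the path's two ends. The step has a barrier of 5.5 kcal/mol and a reaction energy of -54.0 kcal/mol. At the saddle point C9-N1 measures 2.25 Å (bond order 0.21) and S4-C5 measures 2.54 Å (bond order 0.25). The 55 steps of its class, computed alike, have a median of 20% for how far the two forming bonds have come at the saddle point, and eight of ten lie between 17% and 22%; here it is 18% on the mean: this step lies at the lower edge of that span, within a point of its end. Cut in two at their median reaction energy, -51.7 kcal/mol, these steps part so: the more downhill half has its saddle points at a median of 18%, the other half at 21%: in this class the bonds have come less far at the saddle points of the more downhill steps; this step is of the more downhill half. Its class beside two others computed alike, in the order of their median reaction energies; each gives that median and the median of how far the bonds have come at the saddle points: this step's own class, 55 steps: -51.7 kcal/mol, 20%; 44 steps of the kind an uncatalysed four-centre hydrosilylation of an imine: -28.9 kcal/mol, 46%; 110 steps of the kind a Chugaev elimination: +5.0 kcal/mol, 46%. On a next step of this step's class allow for 3 points to either side of the class's median: eight of ten or more of its steps lie within that; less far the more downhill that next step is. This step's reaction energy is better taken from ωB97M-V/def2-TZVP, which on the same geometries gives -64.5 kcal/mol. At ωB97M-V/def2-TZVP the median reaction energy for this step's class would be about -60 kcal/mol in place of -51.7 kcal/mol.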